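`c1ccc(/[CH:2]=[CH:8]/[O:5][CH2:1][C:3]#[CH:9])cc1>>c1ccc([C@H:2]([CH:9]=[C:3]=[CH2:1])[CH:8]=[O:5])cc1`

`c1ccc(O/[CH:2]=[CH:8]/[O:5][CH2:1][C:3]#[CH:9])cc1>>c1ccc(O[C@@H:2]([CH:9]=[C:3]=[CH2:1])[CH:8]=[O:5])cc1`

Each of the two reactions drawn here, read from left to right, is a propargyl Claisen-type [3,3]-sigmatropic rearrangement to an allene.

Both the phenyl member and the phenoxy member contain the same chain of six reacting atoms: C2, C8, O5, C1, C3 and C9. C2 and C8 are joined by a double bond, O5 links C8 to the methylene carbon C1, and C1 carries the terminal alkyne C3-C9, with a hydrogen on C9. In both reactions a new carbon-carbon single bond, C2-C9, forms between the two ends of the chain, and the O5-C1 bond breaks. The reacting atoms form a ring of six atoms at the transition state. C2-C8 drops to a single bond, C8-O5 rises to a double bond, C1-C3 rises to a double bond, and the triple bond C3-C9 becomes a double bond. The one group that differs sits on C2, an atom that gains a bond: the phenyl member has a benzene ring joined directly to C2 through a ring carbon, and the phenoxy member has an oxygen between that ring and C2. Each product is an aldehyde, with C8 and O5 as its carbonyl group. C2 bears a hydrogen, the phenyl or phenoxy group, C8, and C9 of the allene C9, C3, C1, which ends in a methylene group at C1.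

Both members' barriers are counted from the reactant at its lowest located minimum; a gap is called only where it is larger than 1.0 kcal/mol; the energies at both levels rest on the geometries optimised at B3LYP-D3(BJ)/def2-SVP; electronic energy and the gas phase apply to every barrier here. The barriers at B3LYP-D3(BJ)/def2-SVP are 26.6 kcal/mol for the phenyl member and 24.0 kcal/mol for the phenoxy member; between the two lies a gap of 2.6 kcal/mol, the phenoxy member being the lower. The phenyl member's barrier stands at 25.0 kcal/mol and the phenoxy member's at 22.5 kcal/mol at B3LYP-D3(BJ)/def2-TZVP; the phenoxy member's is the lower by 2.5 kcal/mol. With the change of level the phenyl member's barrier moves by -1.6 kcal/mol and the phenoxy member's by -1.5 kcal/mol; taken as the phenoxy member's barrier less the phenyl member's, the gap is -2.6 kcal/mol at B3LYP-D3(BJ)/def2-SVP and -2.5 kcal/mol at B3LYP-D3(BJ)/def2-TZVP, a move of 0.1 kcal/mol. Taking the counted pairs of the class together, 79 pairs of 54 reactions, 1.2 kcal/mol is the median size of a barrier's move and 0.3 kcal/mol that of a gap's; eight of ten gaps move by 0.4 kcal/mol or less; among the 64 pairs with a called gap at B3LYP-D3(BJ)/def2-SVP the order is the same at B3LYP-D3(BJ)/def2-TZVP for 64, the other way round for none and too close to call for none; this pair is among those counted. If a further pair of this class is in question, take the gap at B3LYP-D3(BJ)/def2-SVP as the estimate of the gap at B3LYP-D3(BJ)/def2-TZVP, usually to within 0.4 kcal/mol; the barriers themselves move at least twice as far: 1.2 kcal/mol in the median against 0.3 kcal/mol; none of these numbers says how accurate either level is. For this pair the gap's move is 0.1 kcal/mol: within the 0.4 kcal/mol that covers eight cases of ten; the pair's order holds: the phenoxy member has the lower barrier at B3LYP-D3(BJ)/def2-SVP and at B3LYP-D3(BJ)/def2-TZVP.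

How often such an estimate holds was counted on some computed cases of the class; for further cases it may hold less often.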